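How high is the barrier of this one step? `CC1=C(C(=O)Nc2cccnc2)[C@@H](c2cnc([S@:4]([CH2:1][CH:2]=[CH2:8])=[O:5])n2Cc2ccccc2)NC(=O)N1>>N1C(=C(C(Nc2cnccc2)=O)[C@H](NC1=O)c1cnc([S:4][O:5][CH2:8][CH:2]=[CH2:1])n1Cc1ccccc1)C`

Set the two sides against each other. In the reactant S4 carries C1, a methylene of an allyl group, and a double bond to O5, while C2 and C8 make up the alkene. In the product O5 stands between S4 and C8, and the double bond lies between C2 and C1. So C8-O5 forms and C1-S4 breaks. S4-O5 becomes a single bond, C2-C1 becomes a double bond, and C8-C2 becomes a single bond. This is a [2,3]-sigmatropic shift of an allyl sulfoxide.

What sits on the reacting atoms? S4 is attached to an imidazole, on the ring carbon flanked by both ring nitrogens, and one of those nitrogens bears a benzyl group. C1 and C8 each carry two hydrogens, and C2 carries one. The urea ring and the pyridyl amide stand further out and hold no labelled atom.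

How long are the two bonds in question? The computed structures give C1-S4 measuring 1.83 Å at the path's reactant end. Next comes 2.04 Å for C8-O5 and 2.39 Å for C1-S4 at the saddle, and for the new bond C8-O5 at 1.45 Å at the path's end.

Lengths are one measure. The Wiberg bond orders were taken from GFN2-xTB. How much bonding do C8-O5 and C1-S4 carry at the saddle point? Those two bonds show a bond order of 0.32 for C8-O5 at the saddle and a bond order of 0.37 for C1-S4. What of S4-O5 and the two allyl bonds? The computed structure shows a bond order of 1.63 for S4-O5, a bond order of 1.48 for C2-C1 and a bond order of 1.47 for C8-C2.

Only now can the opening question be taken up. Counting starts at the path's first minimum, with gas-phase electronic energy, unless said otherwise. The source of the structures and energies is a neural network potential named OrbMol v2. For this step the computation returns a barrier of 25.9 kcal/mol. And where does the step finish? The two sides differ by a reaction energy of -0.5 kcal/mol, between the minima at either end. The path was traced from a single initial conformer. The potential approximates ωB97M-V with def2-TZVPD. A correction fitted to DFT on similar steps lowered the energy of the saddle point by three tenths of a kcal/mol. The gas-phase reaction energy does not settle the direction: in solution an allylic sulfoxide is usually more stable than its sulfenate, though less so with an electron-poor ring on sulfur.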